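`C1C[C:5](=[CH2:8])[C:2]1=[CH2:4].FC[CH:3]=[O:9]`

The diene `[CH2:4]=[C:2]1CC[C:5]1=[CH2:8]` carries two methylene ends, C4 and C8, on the neighbouring ring atoms C2 and C5 of a four-membered ring. Its partner is an aldehyde with carbonyl carbon C3 and carbonyl oxygen O9: `[O:9]=[CH:3]CF` in the fluoro member and `COCC[CH:3]=[O:9]` in the methoxymethyl member. Neither varied group stands on a reacting atom. In the fluoro member the fluorine sits on the carbon next to C3, and in the methoxymethyl member the ether oxygen sits one carbon further along the chain. The fluoro reaction is drawn as `C1C[C:5](=[CH2:8])[C:2]1=[CH2:4].FC[CH:3]=[O:9]>>FC[C@H:3]1[CH2:4][C:2]2=[C:5](CC2)[CH2:8][O:9]1`. C4-C3 forms and C8-O9 forms, closing a six-membered ring that holds one oxygen and shares C2 and C5 with the four-membered ring. C3-O9 drops to a single bond, C2-C5 rises to a double bond, and C4-C2 and C5-C8 drop to single bonds. The path taken in both members is exo, and the reacting atoms form a ring of six.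

The forecaster reasoned that the diene would supply electrons and the carbonyl would accept them. It reasoned that a fluorine on the carbon next to C3 would drain electron density from the carbonyl by induction. Such a pull should lower the empty orbital of the carbonyl and make C3 more positive. The forecaster judged that the oxygen of the methoxymethyl chain would pull only weakly from its place along the chain. That chain should behave nearly like a plain alkyl group and raise the barrier slightly. The forecaster concluded that the fluoro member would have the lower barrier. It reasoned that a fluorine on the adjacent carbon would limit the size of the gap between the two barriers.

Unless something else is named, barriers are counted from the separated molecules and given in electronic energy, in the gas phase, at ωB97M-V/def2-TZVP//B3LYP-D3(BJ)/def2-SVP. The blind forecast that the fluoro member would have the lower barrier holds: the barrier in electronic energy above the separated molecules at ωB97M-V/def2-TZVP//B3LYP-D3(BJ)/def2-SVP in the gas phase for the methoxymethyl member, 28.3 kcal/mol, is higher than that for the fluoro member, 23.2 kcal/mol. As to the size of the gap, the blind forecast of 2.0 kcal/mol for the gap by which the fluoro member would lie below the other, both barriers taken in electronic energy above the separated molecules at ωB97M-V/def2-TZVP//B3LYP-D3(BJ)/def2-SVP in the gas phase, came out 3.1 kcal/mol too small. In the calculation, the barrier in electronic energy above the separated molecules at ωB97M-V/def2-TZVP//B3LYP-D3(BJ)/def2-SVP in the gas phase of the fluoro member lies 5.1 kcal/mol below that of the methoxymethyl member.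

The transition states come next, beginning with C4-C3, the bond that ends at the carbon beside the varied group, and going on to C8-O9, the bond that ends at the carbonyl oxygen. Bond orders are Wiberg bond orders in the IAO basis, at B3LYP-D3(BJ)/def2-SVP. How far has each forming bond come in each member? The two members are about the same in the mean share of their change in bond order that the two forming bonds have made, the share of its change in bond order that C4-C3 has made, the share of its change in bond order that C8-O9 has made and the synchronicity, all at the transition state. Within the fluoro member, the two forming bonds can be set against each other: at the transition state of the fluoro member, C8-O9 is less advanced than C4-C3. And where on the path do the saddle points stand? For this question, the transition state is central in both members. Where does the step end for each member? Between the two products, the reaction energy in electronic energy between the separate, relaxed molecules of the two sides at ωB97M-V/def2-TZVP//B3LYP-D3(BJ)/def2-SVP in the gas phase for the fluoro member, -26.2 kcal/mol, is lower than that for the methoxymethyl member, -22.1 kcal/mol. Finally, the barrier in electronic energy above the separated molecules at B3LYP-D3(BJ)/def2-SVP in the gas phase for the fluoro member, 17.3 kcal/mol, is lower than that for the methoxymethyl member, 23.1 kcal/mol.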